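The first molecule, `c1ccc([C:2]#[N+:9][S-:4])cc1`, has a phenyl ring on C2. C2 is joined by a triple bond to N9, and N9 carries S4 at the end of the chain, with a formal positive charge on N9 and a formal negative charge on S4. The second molecule, `C/[CH:5]=[CH:3]\c1ccco1`, has a double bond between C3 and C5, with a methyl group on C5 and a furyl ring on C3. The reacting ends of the first molecule are C2 and S4, and those of the second are C3 and C5.

Two pairings of these ends are possible. Path 2 is drawn as `c1ccc([C:2]#[N+:9][S-:4])cc1.C/[CH:5]=[CH:3]\c1ccco1>>C[C@H:5]1[S:4][N:9]=[C:2](c2ccccc2)[C@H:3]1c1ccco1`. There C2-C3 forms and S4-C5 forms, and the phenyl-bearing carbon comes to stand next to the furyl-bearing carbon. Path 1 is drawn as `c1ccc([C:2]#[N+:9][S-:4])cc1.C/[CH:5]=[CH:3]\c1ccco1>>C[C@@H:5]1[C:2](c2ccccc2)=[N:9][S:4][C@@H:3]1c1ccco1`. There C2-C5 forms and S4-C3 forms, and the phenyl-bearing carbon comes to stand next to the methyl-bearing carbon, with sulfur on the furyl-bearing carbon. Each product is a five-membered ring of sulfur, nitrogen and three carbons, with a double bond between nitrogen and the phenyl-bearing carbon. On both paths the bond between C3 and C5 drops to a single bond.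

The forecaster reasoned that the furyl ring would conjugate with the double bond and would leave the larger coefficient of the filled orbital on C5. The forecaster judged that C2 would be the electrophilic end of the dipole and that S4 would hold the larger share of the filled orbital. The forecaster reasoned that the dominant interaction would then join C2 to C5 and S4 to C3. The forecaster argued that the furyl ring would support any electron deficiency that developed on C3, and that the methyl group would offer C5 weak help. The forecaster expected that path 1 would have the lower barrier and that a gap would separate it from path 2.

The setting, unless another is named: electronic energy, ωB97M-V/def2-TZVP//B3LYP-D3(BJ)/def2-SVP, the gas phase, with a barrier measured from the separated molecules. The blind forecast that path 1 would have the lower barrier does not hold: the barrier in electronic energy above the separated molecules at ωB97M-V/def2-TZVP//B3LYP-D3(BJ)/def2-SVP in the gas phase on path 1, 12.0 kcal/mol, is higher than that on path 2, 9.3 kcal/mol. The blind forecast of 2.5 kcal/mol for the gap by which path 1 would lie below the other, both barriers taken in electronic energy above the separated molecules at ωB97M-V/def2-TZVP//B3LYP-D3(BJ)/def2-SVP in the gas phase, came out 5.2 kcal/mol too large.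

The saddle points themselves come next, and each path can be followed along its two forming bonds. Here the charges are IAO charges and the bond orders are of Wiberg's kind, in the IAO basis, at B3LYP-D3(BJ)/def2-SVP. The transition state is early in both paths. In the calculation, C2-C3 stands at 29% of its change in bond order at the transition state of path 2, and S4-C5 stands at 36% of its change in bond order. The other saddle point has its own pair of values: C2-C5 stands at 33% of its change in bond order at the transition state of path 1, while S4-C3 stands at 22% of its change in bond order.

The verdict on the two paths can now be stated. The barrier in electronic energy above the separated molecules at ωB97M-V/def2-TZVP//B3LYP-D3(BJ)/def2-SVP in the gas phase of path 2 lies 2.7 kcal/mol below that of path 1, and path 2 is favoured over path 1, of the paths computed. This verdict belongs to ωB97M-V/def2-TZVP, and some of the levels tried name a different path.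

The distribution of charge sets the two saddle points side by side, beginning with sulfur: the charge on S4 at the transition state of path 1, 0.02 e, is more negative than that at the transition state of path 2, 0.05 e. At the alkene end, the optimised structure of path 2 has a charge of -0.20 e on C3 at the transition state of path 2 and a charge of -0.10 e on C5. The same two carbons on path 1 carry a charge of -0.15 e on C3 at the transition state of path 1 and a charge of -0.14 e on C5. The phenyl-bearing carbon shows a charge of 0.12 e on C2 at the transition state of path 2, beside a charge of 0.10 e on C2 at the transition state of path 1.

The two ring products can be compared as well: the reaction energy in electronic energy between the separate, relaxed molecules of the two sides at ωB97M-V/def2-TZVP//B3LYP-D3(BJ)/def2-SVP in the gas phase on path 2, -50.0 kcal/mol, is lower than that on path 1, -48.9 kcal/mol. Last comes the level used for the geometries: the barrier in electronic energy above the separated molecules at B3LYP-D3(BJ)/def2-SVP in the gas phase on path 1, 6.8 kcal/mol, and that on path 2, 6.8 kcal/mol, are about the same.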